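Notes to self on one step, starting from the drawing: `COc1cccc([N+:1]([CH-:5][C:8](C)=[CH2:7])=[CH2:6])c1>>COc1cccc([N:1]2[CH:5]=[C:8](C)[CH2:7][CH2:6]2)c1`. Groups on or next to the reacting atoms, as drawn. N1 carries an aryl ring, a phenyl with a methoxy group meta to the nitrogen, and that ring stays on N1 on both sides of the arrow. C6 is a methylene end, double-bonded to N1, with no substituent on it. C5 bears one hydrogen and the formal negative charge, and it sits between N1 and C8. C8 carries a methyl group. C7 is another methylene end with no substituent, double-bonded to C8.

As drawn, from left to right, this step is a 1,5-electrocyclisation of a C-vinyl azomethine ylide.

Now the two molecules. The reactant is neutral overall but has two formal charges, plus on N1 and minus on C5. Its reacting atoms form an open chain of five, in the order C6, N1, C5, C8, C7, with a methylene carbon at each end. The product has no formal charges. It is a five-membered ring made of one nitrogen and four carbons, and going round it from the nitrogen the atoms are N1, C5, C8, C7, C6. The aryl ring is still on N1 and the methyl group is still on C8.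

Next, the bonds, read off the drawing. The two methylene ends meet: C6-C7 forms, and that new bond closes the ring. No bond breaks as drawn. The rest of the change is a shift of double bonds along the chain. N1-C6 drops to a single bond, C8-C7 drops to a single bond, and C5-C8 rises to a double bond. So C6 and C7 end up as two neighbouring ring methylene groups, joined to N1 and C8 respectively. C5 and C8 are the two carbons of the ring double bond, with N1 attached directly to C5. The methoxy group is remote from all of these changes in the drawing: it stands on the aryl ring, and no bond of that ring changes as drawn.

Energies are electronic, at B3LYP-D3(BJ)/def2-SVP in the gas phase, counted from the minimum at the reactant end of the path; how far a bond has come means the share made of its change in Wiberg bond order between the path's two ends.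

The step has a barrier of 8.1 kcal/mol and a reaction energy of -45.8 kcal/mol.

The saddle point has C6-C7 at 2.51 Å (bond order 0.42).

At the saddle point the forming bond has come 30% of its way; its class, 104 steps computed alike, has a median of 31%, with eight of ten from 30% to 33%: this step lies at the lower edge of that span, within a point of its end.

Cut in two at their median reaction energy, -41.0 kcal/mol, these steps stand so: the more downhill half has its saddle points at a median of 31%, the other half at 32%: within a point of each other: in this class the two halves do not part; this step is of the more downhill half.

Taken class by class, 167 classes computed alike: the classes' saddle points lie at a median of 26% in the third with the most downhill median reaction energies (-107.9 kcal/mol to -35.0 kcal/mol), 39% in the middle third, 51% in the third at the uphill end (-7.8 kcal/mol to +38.4 kcal/mol); this step's class, at -41.0 kcal/mol, belongs to the first third; for related steps textbooks know this direction, the more downhill the earlier the saddle point, as the Hammond postulate.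

On a next step of this step's class allow for 2 points to either side of the class's median: eight of ten or more of its steps lie within that.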